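What do people mean by "the barrier" of this step, when I keep seeing several numbers for one saddle point?

Begin with the bonds in `C=C[N:9]=[N+:3]=[N-:1].c1coc([C:4]#[CH:2])c1>>C=C[n:9]1[n:3][n:1][c:4](-c2ccco2)[cH:2]1`: N9-C2 is a new bond, N1-C4 is a new bond, and both are made in the same step. N9 is the nitrogen that carries the vinyl group, and N1 is the terminal nitrogen at the other end of the azide. C2 is the alkyne carbon that carries hydrogen, and C4 is the alkyne carbon that carries the furan ring. All the atoms of both molecules end up in one product, `C=Cn1cc(-c2ccco2)nn1`, which holds a new ring of five atoms. As drawn, from left to right, this step is a 1,3-dipolar cycloaddition of an azide to an alkyne.

So one saddle point stands between the two molecules and that product. How high is it? From which starting point do we count? What happens to the number when the structures stay and only the method for the energy changes? And what does a surrounding continuum do to it?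

Before any energy, we need a convention: energies are given in electronic energy at ωB97M-V/def2-TZVP//B3LYP-D3(BJ)/def2-SVP in the gas phase and a barrier is counted from the separated molecules, unless something else is named. On that footing, this step has a barrier that comes to 19.3 kcal/mol above the separated molecules, in electronic energy at ωB97M-V/def2-TZVP//B3LYP-D3(BJ)/def2-SVP in the gas phase.

That count starts from the separated molecules. The path itself has a minimum at its reactant end, the complex of the two partners, and that minimum offers a second zero. Take that second zero, and the same saddle point carries a barrier that comes to 23.2 kcal/mol above the complex of the two partners, in electronic energy at ωB97M-V/def2-TZVP//B3LYP-D3(BJ)/def2-SVP in the gas phase. So we have one saddle point and two zeros. How far apart do those zeros lie? Counted from the complex of the two partners the barrier in electronic energy at B3LYP-D3(BJ)/def2-SVP in the gas phase is 5.3 kcal/mol higher than counted from the separated molecules. One caution: in a basis of this size each partner borrows the other's basis functions once the two are close, which lowers the complex and the transition state by a few kcal/mol against the separated molecules (basis-set superposition).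

Now return to the separated molecules, keep the structures, and change only the method for the energy. Level after level on the same structures (the saddle point and the minima on both sides, from B3LYP-D3(BJ)/def2-SVP), the barrier in electronic energy above the separated molecules in the gas phase reads 13.3 kcal/mol at B3LYP-D3(BJ)/def2-SVP, 12.5 kcal/mol at B3LYP-D3(BJ)/6-31G(d), 21.5 kcal/mol at ωB97X-D/def2-TZVP and 19.3 kcal/mol at ωB97M-V/def2-TZVP. Next, set two of these values against the one from the method of the geometry. Set against B3LYP-D3(BJ)/def2-SVP, B3LYP-D3(BJ)/6-31G(d)//B3LYP-D3(BJ)/def2-SVP moves the barrier, counted from the separated molecules, by 0.8 kcal/mol: the two values count as about the same; both barriers are in electronic energy in the gas phase. Here is the second comparison. Set against B3LYP-D3(BJ)/def2-SVP, ωB97X-D/def2-TZVP//B3LYP-D3(BJ)/def2-SVP raises the barrier, counted from the separated molecules, by 8.2 kcal/mol; both barriers are in electronic energy in the gas phase.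

Last come four shifts of the same barrier. Going from the gas phase to a conductor-like polarizable continuum model of acetonitrile at B3LYP-D3(BJ)/def2-SVP, in electronic energy, raises the barrier, counted from the separated molecules, by 1.5 kcal/mol. Beside it, going from the gas phase to the SMD (solvation model based on density) continuum model of acetonitrile at B3LYP-D3(BJ)/def2-SVP, in electronic energy, moves the barrier, counted from the separated molecules, by 0.2 kcal/mol: the two values count as about the same. Then, going from the gas phase to a conductor-like polarizable continuum model of toluene at B3LYP-D3(BJ)/def2-SVP, in electronic energy, moves the barrier, counted from the separated molecules, by 0.9 kcal/mol: the two values count as about the same. And going from the gas phase to the SMD (solvation model based on density) continuum model of toluene at B3LYP-D3(BJ)/def2-SVP, in electronic energy, moves the barrier, counted from the separated molecules, by 0.4 kcal/mol: the two values count as about the same.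

Leave the barrier now and turn to the other end of the path, the product with its new ring. The path shows a reaction energy that comes to -67.8 kcal/mol between the minima at the two ends of the path, in electronic energy at B3LYP-D3(BJ)/def2-SVP in the gas phase. The step has a reaction energy that comes to -69.8 kcal/mol between the minima at the two ends of the path, in electronic energy at ωB97M-V/def2-TZVP//B3LYP-D3(BJ)/def2-SVP in the gas phase.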